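Let us start with what the forecaster has in front of it: the two drawn structures, the list of bonds that change, and the question. It has no energy, no length and no bond order from any calculation. The reactant is `N[C:7](=[O:3])[C@H:4]1CO1`, a three-membered oxygen ring whose carbon C4 carries H4 and the amide carbon C7. The product is `N[C@H:7]1[O:3][C@:4]12CO2`. Reading one drawing against the other, C4-H4 breaks, C7-H4 forms, O3-C4 forms, and C7-O3 drops to a single bond. C4 ends up as the shared atom of two three-membered oxygen rings. The reacting atoms C4, H4, C7 and O3 make up a ring of four atoms.

Now the reasoning from the drawings alone. The forecaster reasoned that the amino group on C7 feeds into the carbonyl group, so that C7 would be a poor place for H4 to land. It expected a further cost from building a second small ring on a carbon that already sits in one. It pictured H4 bridging the two carbons while O3 bends in, and it thought this tight four-centre arrangement would be expensive in itself. The forecaster concluded that the barrier should be very high. The forecaster judged that the product gives up the carbon-oxygen double bond and the conjugation of the amide, and it therefore expected a transition state displaced toward the product. For the lengths, the forecaster inferred that H4 should already be clearly detached from C4, and that the new bond from O3 to C4 should be substantially made but still incomplete.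

Then we turn to the computed path, beginning with geometry. In the reactant we have C4-H4 at 1.10 Å at the reactant end of the path, and the optimised saddle point has C4-H4 at 1.87 Å at the transition state. On this distance, the forecast of 1.45 Å for C4-H4 was 0.42 Å too short. The hydrogen's new partner comes next, with C7-H4 at 1.19 Å. The ring closure is the remaining contact, and the calculation finds O3-C4 at 2.35 Å, against O3-C4 at 1.37 Å at the product end of the path. The blind forecast of 1.75 Å for O3-C4 at the transition state was 0.60 Å too short.

How far has each bond come? A word on definitions: the charges are IAO charges and the bond orders are of Wiberg's kind, in the IAO basis, at B3LYP-D3(BJ)/def2-SVP. For the hydrogen, C4-H4 has made 87% of its change in bond order at the transition state, and C7-H4 has made 77% of its change in bond order. For the oxygen, O3-C4 has made 23% of its change in bond order. Over the set, on average the three forming and breaking bonds stand at 62% of their change in bond order. As for where the saddle point lies, the blind forecast that the transition state would be late holds: this is a late transition state.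

What is left is the height. Our convention: barriers are counted from the minimum at the reactant end of the path; unless something else is named they are given in electronic energy, in the gas phase, at ωB97M-V/def2-TZVP//B3LYP-D3(BJ)/def2-SVP. Across the methods, the barrier in electronic energy above the minimum at the reactant end of the path in the gas phase, always with the saddle point and the minima on both sides as optimised at B3LYP-D3(BJ)/def2-SVP, comes to 96.1 kcal/mol at B3LYP-D3(BJ)/def2-SVP, 97.1 kcal/mol at M06-2X/def2-TZVP and 94.2 kcal/mol at ωB97M-V/def2-TZVP. Against that final value, the blind forecast of 85.0 kcal/mol for the barrier in electronic energy above the minimum at the reactant end of the path at ωB97M-V/def2-TZVP//B3LYP-D3(BJ)/def2-SVP in the gas phase was 9.2 kcal/mol too low.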